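In `O=[S@@:7]1[O:4][CH2:2][CH:8]=[CH:5][C@H:3]1c1ccc(Cl)cc1>>O=[S:7]=[O:4].Clc1ccc(/[CH:3]=[CH:5]\[CH:8]=[CH2:2])cc1`, C3 carries a para-chlorophenyl group and one hydrogen, and its ring neighbours are the sulfinyl sulfur S7 and the alkene carbon C5. C2 is a methylene bonded to the ring oxygen O4, and its other neighbour is the alkene carbon C8. As drawn, from left to right, this step is a retro-hetero-Diels-Alder loss of sulfur dioxide from a sultine to a diene.

What is each molecule? The reactant is a single ring of six atoms, S7, O4, C2, C8, C5 and C3, with a further oxygen doubly bonded to S7. The product side holds two molecules: sulfur dioxide, which contains S7 and O4, and an open-chain diene whose four carbons run C3, C5, C8, C2.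

Which bonds are gone? C3-S7 breaks and C2-O4 breaks, and these two losses open the ring and separate the two products.

Which bonds are new? No two atoms that were apart in the reactant become bonded. C3-C5 rises to a double bond, C8-C2 rises to a double bond, and C5-C8 drops to a single bond. O4-S7 rises to a double bond, which leaves S7 with two double bonds to oxygen.

What do the new double bonds carry? C3 bears the para-chlorophenyl group, drawn on the same side of C3-C5 as C8, and C2 is a terminal methylene.

Each reaction energy is taken between the separate, relaxed molecules of the two sides; both levels are run on one set of geometries, from B3LYP-D3(BJ)/def2-SVP; all energies are electronic energies in the gas phase. This step's reaction energy reads 14.3 kcal/mol at B3LYP-D3(BJ)/def2-SVP and 8.5 kcal/mol at ωB97M-V/def2-TZVP, a shift of -5.8 kcal/mol. In this class, with 326 steps counted, the shift has a median of -5.8 kcal/mol, eight of ten from -6.9 kcal/mol to -4.1 kcal/mol; among those counted, this step lies inside that span. Given a further step of the class, its reaction energy at B3LYP-D3(BJ)/def2-SVP less 5.8 kcal/mol stands for the one at ωB97M-V/def2-TZVP; 1.7 kcal/mol is the margin, as far as that span reaches from the median; the margin is on the shift between the two levels alone, not on how accurate either level is. On this step 14.3 kcal/mol less 5.8 kcal/mol gives 8.5 kcal/mol, which is the value computed at ωB97M-V/def2-TZVP to the tenth.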